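What could the forecaster see, and what not? It had the two drawn structures, `O=C1C[NH:7][CH2:6][C@@H]1O` and `O=C1C[NH2+][CH-][C@@H]1O`, the two bonds that change, and the level and medium. It had no number of the calculation.

What do the drawings show? A five-membered ring holds the nitrogen N7 and, directly bonded to it, the carbon C6. The hydrogen H6 moves from one to the other: C6-H6 breaks and N7-H6 forms. The product is drawn with a formal positive charge on N7 and a formal negative charge on C6. The three reacting atoms form a ring of three atoms at the transition state. The carbon next to C6 carries the hydroxyl group, and the ketone carbon comes after that one.

Where on the path would the saddle point lie? The forecaster reasoned that no group in the molecule could take up the negative charge on the carbon. It reasoned that the hydroxyl group and the ketone would be spectators. The forecaster expected the charge-separated product to lie high above the neutral amine in the gas phase, and it expected a saddle point late on the path for that reason.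

How would the transition state look, and what would it cost? The forecaster pictured the hydrogen bridging the two atoms while they stay bonded. It expected acute angles at the hydrogen and poor overlap with both partners, so that an intrinsic cost would come on top of the cost of the product. Both partial bonds should be stretched beyond their normal values. The forecaster thought that the bond to carbon would be the longer one, because the hydrogen would have mostly arrived at nitrogen.

What geometry does the calculation give? It starts from a C6-H6 distance of 1.10 Å at the reactant end of the path and ends with an N7-H6 distance of 1.02 Å at the product end of the path. Between them the saddle point shows N7-H6 at 1.15 Å and C6-H6 at 1.41 Å at the transition state, with a single imaginary frequency of 1620i cm-1.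

How far have the bonds changed there? Here by bond order is meant the Wiberg bond order in the IAO basis, by charge the IAO charge. The calculation finds that N7-H6 has made 61% of its change in bond order at the transition state and that C6-H6 has made 65% of its change in bond order. As for the course of the path, along the path the bonds change in one stage.

How high is the climb? For the energies, the level is B3LYP-D3(BJ)/def2-SVP in the gas phase and the energies are given in electronic energy, unless something else is named; a barrier is counted from the minimum at the reactant end of the path. The calculation gives a barrier of 76.6 kcal/mol in electronic energy above the minimum at the reactant end of the path at B3LYP-D3(BJ)/def2-SVP in the gas phase. For the whole step it gives a reaction energy of 55.1 kcal/mol in electronic energy between the minima at the two ends of the path at B3LYP-D3(BJ)/def2-SVP in the gas phase.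

What became of the guesses? On the position: the blind forecast that the transition state would be late holds: the saddle point is late. On the forming bond: the blind forecast of 1.28 Å for N7-H6 at the transition state came out 0.13 Å too long, which counts as a hit. On the breaking bond: the forecast of 1.38 Å for C6-H6 came out 0.03 Å too short, which counts as a hit. On the height: the blind forecast of 70.0 kcal/mol for the barrier in electronic energy above the minimum at the reactant end of the path at B3LYP-D3(BJ)/def2-SVP in the gas phase came out 6.6 kcal/mol too low.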